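What barrier does the step `[BH3-:7][NH3+:5].C[Si](C)(C)C[N:1]=[CH2:2]>>[BH2:7][NH2:5].C[Si](C)(C)C[NH:1][CH3:2]` have, how long are its two breaking bonds at the transition state, and what does that transition state look like?

The forecaster reasoned at first sight that H7 on boron would be hydridic and H5 on the ammonium-like nitrogen acidic. It reasoned that this polarity match would carry both hydrogens across to the imine in one cyclic arrangement.

The step drawn here, read from left to right, is a transfer of two hydrogens from an amine borane to an imine. Partner A is `[BH3-:7][NH3+:5]`, which bears H7, N5, B7 and H5, and partner B is `[CH2:2]=[N:1]C[Si](C)(C)C`, which bears N1 and C2. As drawn, H5 passes from N5 to N1 and H7 passes from B7 to C2. The bonds H5-N1 and H7-C2 form, the bonds H5-N5 and B7-H7 break, and C2-N1 drops to a single bond. The two products are `BN` and `CNC[Si](C)(C)C`.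

The forecaster expected the movement on boron to stretch B7-H7 strongly, because that bond should be the weaker and longer one to begin with. It reasoned that H5-N5 would lengthen only moderately, because the proton's arrival on N1 should complete late. The forecaster concluded that the transition state should sit midway overall, given a stretched boron bond, a mildly disturbed proton and an exothermic step. The forecaster judged that good polarity matching in a cyclic transfer should keep the barrier down.

The path has a single stage. Its saddle point has a single imaginary frequency of 1257i cm-1. Of the stretching of the four forming and breaking bonds in the imaginary mode, H5-N1 makes up 43%, and of the stretching of the four forming and breaking bonds in the imaginary mode, H5-N5 makes up 40%. Of the stretching of the four forming and breaking bonds in the imaginary mode, H7-C2 makes up 11%, and of the stretching of the four forming and breaking bonds in the imaginary mode, B7-H7 makes up 6%.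

Turning to the bond between H5 and N5, the path opens with H5-N5 measuring 1.04 Å at the reactant end of the path and arrives at H5-N5 measuring 1.24 Å at the transition state. The forecast of 1.15 Å for H5-N5 was 0.09 Å too short, which counts as a hit. The boron side runs from B7-H7 measuring 1.23 Å at the reactant end of the path to B7-H7 measuring 1.35 Å at the transition state. The forecast of 1.40 Å for B7-H7 was 0.05 Å too long, which counts as a hit. Even so, the guess that B7-H7 would stretch more than H5-N5 does not hold: H5-N5 has lengthened more at the transition state. On the receiving side, the saddle point places H5-N1 measuring 1.35 Å and H7-C2 measuring 1.54 Å. The path ends with H5-N1 measuring 1.02 Å at the product end of the path and H7-C2 measuring 1.11 Å. Along the path H5-N1 and H7-C2 change together.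

By bond order is meant the Wiberg bond order in the IAO basis, by charge the IAO charge, at B3LYP-D3(BJ)/def2-SVP. How far has each bond come at the saddle point? For the two bonds that form, the bond order of H7-C2 at the transition state, 0.32, is smaller than that of H5-N1, 0.39. For the two that break, the bond order of B7-H7 at the transition state, 0.61, is larger than that of H5-N5, 0.51. Between the heavy atoms the saddle point carries a C2-N1 bond order of 1.51 at the transition state and a B7-N5 bond order of 0.92. H5-N1 has made 36% of its change in bond order, and H7-C2 has made 34% of its change in bond order. H5-N5 has made 37% of its change in bond order, and B7-H7 has made 37% of its change in bond order. On average the four forming and breaking bonds stand at 36% of their change in bond order. The calculation assigns a synchronicity of 0.98 at the transition state, and H5-N1, H7-C2, H5-N5 and B7-H7 are about equally far along at the transition state. The blind forecast that the transition state would be central does not hold: the transition state is early.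

What remains is the energy. Unless something else is named, an energy here is an electronic energy at ωB97M-V/def2-TZVP on geometries from B3LYP-D3(BJ)/def2-SVP in the gas phase, and a barrier is counted from the complex of the two partners. The energy of the saddle point can be read as deformation of the partners set against their interaction. The 26.3 kcal/mol of electronic energy to distort partner A, the 10.3 kcal/mol of electronic energy to distort partner B and the electronic interaction energy of -31.5 kcal/mol between them add up to the barrier of 5.1 kcal/mol in electronic energy above the separated molecules at B3LYP-D3(BJ)/def2-SVP in the gas phase. Of the two deformations, the electronic distortion energy of partner B at B3LYP-D3(BJ)/def2-SVP in the gas phase, 10.3 kcal/mol, is smaller than that of partner A, 26.3 kcal/mol. The ends of the path are separated by a reaction energy of -21.4 kcal/mol in electronic energy between the minima at the two ends of the path at ωB97M-V/def2-TZVP//B3LYP-D3(BJ)/def2-SVP in the gas phase. For the step as drawn, the calculation arrives at a barrier in electronic energy above the complex of the two partners at ωB97M-V/def2-TZVP//B3LYP-D3(BJ)/def2-SVP in the gas phase that comes to 24.3 kcal/mol. The blind forecast of 19.0 kcal/mol for the barrier in electronic energy above the complex of the two partners at ωB97M-V/def2-TZVP//B3LYP-D3(BJ)/def2-SVP in the gas phase was 5.3 kcal/mol too low.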